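The groups at the reacting atoms can be read off the drawing: `COC(OC)/[CH:9]=[CH:7]\[CH:5]=[CH:4]/[CH:1]=[C:8]=O>>COC(OC)[C@@H:9]1[CH:7]=[CH:5][CH:4]=[CH:1][C:8]1=O`. The step drawn here, read from left to right, is a six-electron ring closure of a dienylketene to a cyclohexa-2,4-dienone.

The reactant is an open chain, and the six reacting carbons run in the order C9, C7, C5, C4, C1, C8. At one end stands C8, the ketene carbon, double-bonded to its oxygen and to C1, with no hydrogen on it. C1, C4, C5 and C7 each carry one hydrogen and no other group. At the other end stands C9, with one hydrogen and one substituent: a carbon that bears two methoxy groups and a hydrogen of its own. That substituent sits directly on a reacting atom, yet its own bonds stay as drawn, and so do those of the two methoxy groups. The drawing also fixes the chain's shape at two double bonds. The C4-C5 double bond is cis, with C7 and C1 on the same side. The C7-C9 double bond is cis as well, with the methoxy-bearing carbon and C5 on the same side.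

One bond forms: C8-C9, which joins the two ends of the chain. No bond breaks outright. The other five bonds that change all lie along the chain. C7-C9 drops to a single bond, C5-C7 rises to a double bond, C4-C5 drops to a single bond, C1-C4 rises to a double bond, and C8-C1 drops to a single bond.

The product has a new six-membered carbocycle. C8 is now a ring ketone carbon, bonded to its oxygen, C1 and C9. C9 is now a stereocentre, drawn as one configuration, bearing its hydrogen and the methoxy-bearing carbon.

In this class one molecule passes through the saddle point; level, geometries and harmonic frequencies: B3LYP-D3(BJ)/def2-SVP; an ideal gas, 298.15 K, 1 atm; barriers count from the reactant at its lowest located minimum. The Gibbs free energy of activation is the electronic barrier plus the changes in zero-point energy and thermal enthalpy, plus the entropy term, which is minus the temperature times the change in entropy. The barrier goes from 15.1 kcal/mol in electronic energy to 17.1 kcal/mol in free energy: by +2.0 kcal/mol. By itself the entropy term is +3.0 kcal/mol: on one molecule's way to the saddle point, translation and nearly all rotation stay as they were. Over 66 counted reactions of the class: a median of +1.3 kcal/mol, +0.7 kcal/mol to +2.1 kcal/mol for four in five; here it lies inside that range. What to try on a further reaction of the class: add 1.3 kcal/mol, allow a margin of 0.8 kcal/mol; at least four cases in five stayed inside that. This reaction's own sum, 16.4 kcal/mol, misses the computed 17.1 kcal/mol by 0.7 kcal/mol: inside the margin.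

How often such an estimate holds was counted on some computed cases of the class; for further cases it may hold less often.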